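`O=c1o[cH:9][cH:3][c:4](-c2ccccc2)[cH:5]1.CO[C:8]#[CH:7]>>CO[C:8]1=[CH:7][C@@H:5]2C(=O)O[C@H:9]1[CH:3]=[C:4]2c1ccccc1`

`O=c1o[cH:9][cH:3][c:4](C(F)(F)F)[cH:5]1.CO[C:8]#[CH:7]>>CO[C:8]1=[CH:7][C@@H:5]2C(=O)O[C@H:9]1[CH:3]=[C:4]2C(F)(F)F`

The two reactions shown share their class: either one, taken from left to right as drawn, is a Diels-Alder reaction of a 2-pyrone with an alkyne.

The phenyl member and the trifluoromethyl member share the alkyne on the left-hand side, which carries a methoxy group on C8 and a hydrogen on C7, and they share the pyrone ring, which runs from the carbonyl carbon through the ring oxygen to C9, C3, C4 and C5. Each left-hand side holds these two molecules. Each right-hand side holds one bicyclic molecule: a six-membered carbon ring spanned by a bridge of the carbonyl carbon and the ring oxygen. In both reactions two bonds form, C5-C7 and C9-C8, and these join the two molecules. No bond breaks outright. C7-C8, a triple bond on the left-hand side, is a double bond on the right-hand side. In the pyrone ring as drawn, C9 and C3 share a double bond, as do C4 and C5; on the right-hand side, C3-C9 drops to a single bond, C5-C4 drops to a single bond, and C4-C3 rises to a double bond. The one group changed is the group on C4: a phenyl group in the phenyl member, a trifluoromethyl group in the trifluoromethyl member. It sits on C4 on both sides. C4 is an atom whose bonds change, as one end of C5-C4 and of C4-C3. It stands next to C5, an end of the new bond C5-C7, and two bonds from C9, an end of the new bond C9-C8.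

Structures are not part of the comparison: reactants and products are the gas-phase ones in both media; the four reaction energies are electronic energies, computed at B3LYP-D3(BJ)/def2-SVP; two reaction energies within 1.0 kcal/mol of each other are too close to call; otherwise the more negative one is named as the lower; for both members the reaction energy is taken between the separate, relaxed molecules of the two sides, right-hand side less left-hand side.

Taken in the gas phase, the reaction energy is -47.6 kcal/mol in the phenyl member's case and -49.2 kcal/mol in the trifluoromethyl member's; the two differ by 1.6 kcal/mol, with the trifluoromethyl member the lower.

In a conductor-like polarizable continuum model of acetonitrile the phenyl member shows a reaction energy of -45.4 kcal/mol, the trifluoromethyl member one of -47.5 kcal/mol: a difference of 2.1 kcal/mol, and the trifluoromethyl member lies lower.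

Subtracting the phenyl member's reaction energy from the trifluoromethyl member's gives the energy of a formal exchange: the trifluoromethyl member's reaction forwards, the phenyl member's backwards.

The step from the gas phase to the conductor-like model of acetonitrile changes the reaction energy of the phenyl member by +2.2 kcal/mol and that of the trifluoromethyl member by +1.7 kcal/mol: the difference goes from -1.6 kcal/mol to -2.1 kcal/mol, a change of 0.5 kcal/mol.

Within the class (533 counted pairs from 315 reactions), the median shift of a reaction energy is 2.0 kcal/mol in size, the median change of a difference 0.5 kcal/mol; eight in ten differences change by 0.9 kcal/mol or less; 414 pairs can be ranked in the gas phase, and in the conductor-like model of acetonitrile the ranking is unchanged in 383, reversed in none and lost, as too close, in 31; that count includes this pair.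

For one more pair from the class, estimate the difference in the conductor-like model of acetonitrile by the one in the gas phase; eight times out of ten the two lie within 0.9 kcal/mol; the ranking is kept in 383 of 414 ranked pairs; for a single reaction energy the median shift is 2.0 kcal/mol, two times the difference's 0.5 kcal/mol or more; whether the continuum model is right in itself, these counts do not say.

Carried over unchanged, this pair's difference would be off by 0.5 kcal/mol, within the 0.9 kcal/mol allowed; the trifluoromethyl member stays the lower member, in the gas phase and in the conductor-like model of acetonitrile.

How often such an estimate holds was counted on some computed cases of the class; for further cases it may hold less often.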